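Take the step as drawn, `COC(=O)C[C:3]1=[C:4](C(=O)OC)[C@H:2]2O[C@@H:9]1[CH:1]=[CH:8]2>>COC(=O)C[c:3]1[c:4](C(=O)OC)[cH:2]o[cH:9]1.[CH:8]#[CH:1]`, and start with the groups you find on and next to the reacting atoms. What sits on C3? A methylene carbon that carries a methyl ester, so the ester stands one carbon away from the ring. What sits on C4? A methyl ester again, this time bonded straight to the ring. C3 and C4 are joined by a double bond in the reactant, and each has a bridgehead carbon as its neighbour: C4 is bonded to C2, and C3 is bonded to C9. The bridgeheads C2 and C9 carry one hydrogen each and are linked to each other through the ring oxygen. The remaining bridge is made of C1 and C8, joined by a double bond, with one hydrogen on each carbon as its only substituent. The step drawn here, read from left to right, is a retro-Diels-Alder loss of an alkyne from a 7-oxanorbornadiene to a furan.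

Which bonds go? Two bonds break: C2-C8 and C9-C1. They are the links between the bridgeheads and the carbons C1 and C8. Cut both, and you see that pair of carbons leave as the alkyne, each still holding its hydrogen. What happens to the bond between them? C1-C8 rises to a triple bond. Now look at the ring left behind. C2-C4 rises to a double bond, C3-C9 rises to a double bond, and C4-C3 drops to a single bond. Does any new link appear between atoms that were apart? No: every bond that changes its order joins two atoms already bonded in the reactant. The ring that remains has five atoms, the oxygen, C2, C4, C3 and C9, and you can now read it as the furan. Both ester-bearing groups travel with that ring: the methyl ester stays on C4 and the methylene carbon with its ester stays on C3. C2 and C9 are the furan carbons bonded to the oxygen, and each keeps its hydrogen. One molecule on the left has become two on the right.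

Counted from the minimum at the reactant end of the path, the energies are electronic, at B3LYP-D3(BJ)/def2-SVP in the gas phase; how far a bond has come is measured by the share made of its change in Wiberg bond order from end to end of the path. The step has a barrier of 36.4 kcal/mol and a reaction energy of +11.4 kcal/mol. The saddle point in numbers: C2-C8 2.07 Å (bond order 0.43) and C9-C1 2.22 Å (bond order 0.36). The 90 steps of its class, computed alike, have a median of 60% for how far the two breaking bonds have come at the saddle point, and eight of ten lie between 59% and 62%; here it is 60% on the mean: this step lies at that median. Of these steps the half with a reaction energy of +11.2 kcal/mol or under has its saddle points at a median of 60%, the other half at 61%: within a point of each other: in this class the two halves do not part; this step is of the more uphill half. From class to class: of the 87 classes computed alike, the third whose median reaction energies are the most downhill (-107.9 kcal/mol to -31.5 kcal/mol) has its classes' saddle points at a median of 27%, the middle third 39%, the third at the uphill end (-9.5 kcal/mol to +39.7 kcal/mol) 51%; this step's class, at +11.2 kcal/mol, is of the last third; for related steps textbooks know this direction, the more downhill the earlier the saddle point, as the Hammond postulate. In this step's class the bonds have come within 2 points of the class's median in eight of ten or more of the steps: so much to allow for on a next step of the class.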